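`COC(=O)[CH:3]=[N+:4]=[N-:2].c1cc(C[C:9]#[CH:1])co1`

Start with what the drawing shows. C3 carries a hydrogen and the ester group and is joined to N4, which is joined in turn to the terminal N2. On the other partner, C1 carries a hydrogen, and C9 carries a methylene group leading to a furan ring. The reaction as drawn is `COC(=O)[CH:3]=[N+:4]=[N-:2].c1cc(C[C:9]#[CH:1])co1>>COC(=O)[C@@H:3]1[N:4]=[N:2][C:9](Cc2ccoc2)=[CH:1]1`. Two new bonds must form, C3-C1 and N2-C9, and a ring of five atoms closes.

The step drawn here, read from left to right, is a 1,3-dipolar cycloaddition of a diazo compound to an alkyne.

What has to be known first is how high the climb is. The forecaster reasoned that the ester group would make the dipole electron-poor, and it reasoned that donation from the alkyne into the dipole's empty orbital would govern the step. The forecaster thought the alkyne essentially unactivated, and it reasoned that the methylene would keep the furan ring out of conjugation with the triple bond. It expected neither partner to be strongly polarized toward the other. The forecaster argued that the s-trans ester would give up some stabilizing conjugation, and it expected this path to lie a bit above the most favourable one. The forecaster expected the exchange of a triple bond and a cumulated diazo unit for two sigma bonds and two ring double bonds to be strongly exothermic.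

Now the test, and first its terms: here the level is ωB97M-V/def2-TZVP//B3LYP-D3(BJ)/def2-SVP in the gas phase, energies are told in electronic energy and a barrier is measured from the separated molecules, save where something else is named. The calculation arrives at a barrier of 18.7 kcal/mol above the separated molecules, in electronic energy at ωB97M-V/def2-TZVP//B3LYP-D3(BJ)/def2-SVP in the gas phase. The blind forecast of 18.5 kcal/mol for the barrier in electronic energy above the separated molecules at ωB97M-V/def2-TZVP//B3LYP-D3(BJ)/def2-SVP in the gas phase lies 0.2 kcal/mol under the calculated value and counts as a hit.

Is a bare electronic energy all one needs to know? Zero-point energy comes next, with a barrier of 19.7 kcal/mol above the separated molecules, in electronic energy with zero-point energy at ωB97M-V/def2-TZVP//B3LYP-D3(BJ)/def2-SVP in the gas phase. Enthalpy brings a barrier of 19.3 kcal/mol above the separated molecules, in enthalpy at ωB97M-V/def2-TZVP//B3LYP-D3(BJ)/def2-SVP in the gas phase. For free energy, the answer is a barrier of 32.6 kcal/mol above the separated molecules, in free energy (harmonic, 1 atm) at ωB97M-V/def2-TZVP//B3LYP-D3(BJ)/def2-SVP in the gas phase.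

That value still treats every soft vibration as harmonic. The treatment of low modes after Grimme gives each vibration an entropy between that of a harmonic oscillator and that of a free rotor, closer to the rotor the softer the vibration, while zero-point energy and enthalpy stay harmonic. This treatment yields a barrier of 33.7 kcal/mol above the separated molecules, in free energy (low modes after Grimme, 1 atm) at ωB97M-V/def2-TZVP//B3LYP-D3(BJ)/def2-SVP in the gas phase. And what of the standard state? The harmonic route then gives a barrier of 30.7 kcal/mol above the separated molecules, in free energy (harmonic, 1 M) at ωB97M-V/def2-TZVP//B3LYP-D3(BJ)/def2-SVP in the gas phase, and the low-mode route gives a barrier of 31.8 kcal/mol above the separated molecules, in free energy (low modes after Grimme, 1 M) at ωB97M-V/def2-TZVP//B3LYP-D3(BJ)/def2-SVP in the gas phase.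

A further question remains: from where should the count begin? The two partners can first form a complex, and that complex offers a second zero. Counted from the complex of the two partners the barrier in electronic energy at B3LYP-D3(BJ)/def2-SVP in the gas phase is 7.4 kcal/mol higher than counted from the separated molecules. One caution: in a basis of this size each partner borrows the other's basis functions once the two are close, which lowers the complex and the transition state by a few kcal/mol against the separated molecules (basis-set superposition). What, then, does the count from the complex look like in the terms set out above? The calculation places there a barrier of 23.4 kcal/mol above the complex of the two partners, in electronic energy at ωB97M-V/def2-TZVP//B3LYP-D3(BJ)/def2-SVP in the gas phase. In free energy, the same zero carries a barrier of 25.9 kcal/mol above the complex of the two partners, in free energy (harmonic, 1 atm) at ωB97M-V/def2-TZVP//B3LYP-D3(BJ)/def2-SVP in the gas phase.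

Where does the step lead? The path shows a reaction energy of -44.4 kcal/mol between the minima at the two ends of the path, in electronic energy at ωB97M-V/def2-TZVP//B3LYP-D3(BJ)/def2-SVP in the gas phase. The geometry method gives a reaction energy of -40.0 kcal/mol between the minima at the two ends of the path, in electronic energy at B3LYP-D3(BJ)/def2-SVP in the gas phase. The calculation also finds a reaction energy of -49.1 kcal/mol between the separate, relaxed molecules of the two sides, in electronic energy at ωB97M-V/def2-TZVP//B3LYP-D3(BJ)/def2-SVP in the gas phase. The blind forecast of -40.0 kcal/mol for the reaction energy in electronic energy between the separate, relaxed molecules of the two sides at ωB97M-V/def2-TZVP//B3LYP-D3(BJ)/def2-SVP in the gas phase lies 9.1 kcal/mol over the calculated value.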